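`O=[C:3](O)[CH:9]1C[CH:2]1[NH2:1]`

Let us start with the ring of atoms in which the bonds change. It has four members: N1, C2, C9 and C3. You find them in the reactant, `O=[C:3](O)[CH:9]1C[CH:2]1[NH2:1]`. C2 and C9 are neighbours in a cyclopropane ring. C2 carries the amino nitrogen N1, and C9 carries the carboxyl carbon C3. Trace the loop with your finger: N1 to C2, C2 to C9, C9 to C3. That leaves one open side, between C3 and N1.

Now look at the products, `C1[CH:9]=[CH:2]1` and `O=[C:3](O)[NH2:1]`. What has to happen? C3-N1 forms, which closes the open side of the loop. C9-C3 breaks, and C2-N1 breaks. C9-C2 rises to a double bond, inside the small carbon ring that is left. The nitrogen and the carboxyl carbon leave as one molecule, joined to each other.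

So you have questions to carry along the path. Do the bonds at nitrogen change in some order, the new one and the old one? Where on the path does the transition state lie? And how high is the climb?

You need two conventions in hand. For the bonds, the bond orders are of Wiberg's kind, in the IAO basis and the charges are IAO charges. For the energies, barriers are counted from the minimum at the reactant end of the path; unless something else is named they are given in electronic energy, in the gas phase, at B3LYP-D3(BJ)/def2-SVP.

Start on the reactant side and keep your eye on the distance between the nitrogen and the carboxyl carbon. The calculation finds that at 24% of the stretch of the path in which the bonds change the electronic energy at B3LYP-D3(BJ)/def2-SVP in the gas phase is 38.0 kcal/mol above the minimum at the reactant end of the path, with C3-N1 at 1.86 Å (bond order 0.36), C9-C3 at 1.64 Å (0.87), C2-N1 at 1.46 Å (0.98).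

Which of the two bonds at nitrogen moves on from here? As for the sequence, along the path C3-N1 changes before C2-N1.

Where, then, is the top? The calculation places it precisely: the transition state comes at 73% of the stretch of the path in which the bonds change. What does the molecule look like there? Look at all three bonds around the loop: at 73% of the stretch of the path in which the bonds change the electronic energy at B3LYP-D3(BJ)/def2-SVP in the gas phase is 81.6 kcal/mol above the minimum at the reactant end of the path, with C3-N1 at 1.49 Å (bond order 0.86), C9-C3 at 2.36 Å (0.18), C2-N1 at 1.79 Å (0.54).

How high is that, stated as a barrier? The path's own answer is a barrier of 81.6 kcal/mol in electronic energy above the minimum at the reactant end of the path at B3LYP-D3(BJ)/def2-SVP in the gas phase. Does a second level of theory on the same geometries give another figure? It gives a barrier of 84.1 kcal/mol in electronic energy above the minimum at the reactant end of the path at ωB97M-V/def2-TZVP//B3LYP-D3(BJ)/def2-SVP in the gas phase.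

Now walk on to the product end. Look at what still holds the two fragments to each other, and at the bond inside the fragment that carries nitrogen. In the calculation, at 97% of the stretch of the path in which the bonds change the electronic energy at B3LYP-D3(BJ)/def2-SVP in the gas phase is 57.2 kcal/mol above the minimum at the reactant end of the path, with C3-N1 at 1.38 Å (bond order 1.09), C9-C3 at 2.68 Å (0.00), C2-N1 at 2.17 Å (0.11).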